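`C[Si](C)(C)C[C@H:5]1[CH:7]=[N:1][CH2:4]1>>C[Si](C)(C)C/[CH:5]=[CH:7]/[N:1]=[CH2:4]`

`CC(C)[C@H:5]1[CH:7]=[N:1][CH2:4]1>>CC(C)/[CH:5]=[CH:7]/[N:1]=[CH2:4]`

Taken from left to right as drawn, each of the two reactions is a four-electron ring opening of a 1-azetine.

One change between the two structures: the group on C5, which is (trimethylsilyl)methyl in the (trimethylsilyl)methyl member and isopropyl in the isopropyl member. Left-hand side of each: a four-membered ring of C5, C7, N1 and C4, with a double bond between C7 and N1. Right-hand side of each: an open chain running C5, C7, N1, C4, with C4 as a methylene end. What's gone on the right: C5-C4 breaks, so the ring is open. C7-N1 drops to a single bond. What's new on the right: C5-C7 rises to a double bond, and N1-C4 rises to a double bond. Now the group. On the left it is attached directly to C5, a ring atom and one end of the bond that breaks. On the right it stands on C5 again, now one end of the double bond to C7.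

What is compared throughout is the electronic reaction energy at B3LYP-D3(BJ)/def2-SVP; right-hand side less left-hand side, taken between the reactant and the product, each at its lowest located minimum: that is either member's reaction energy; two reaction energies within 1.0 kcal/mol of each other are too close to call; otherwise the more negative one is named as the lower; in the solvent model no structure is relaxed again: reactants and products stand as optimised in the gas phase.

For the reaction energy in the gas phase the calculation returns -11.9 kcal/mol for the (trimethylsilyl)methyl member and -9.3 kcal/mol for the isopropyl member; the two differ by 2.6 kcal/mol, with the (trimethylsilyl)methyl member the lower.

The (trimethylsilyl)methyl member has a reaction energy of -11.0 kcal/mol in a conductor-like polarizable continuum model of acetonitrile, the isopropyl member one of -8.3 kcal/mol; the difference comes to 2.7 kcal/mol, and the lower value belongs to the (trimethylsilyl)methyl member.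

The isopropyl member's reaction energy less the (trimethylsilyl)methyl member's equals the energy of an exchange on paper, in which the isopropyl member's reaction runs forwards and the (trimethylsilyl)methyl member's backwards.

Between the gas phase and the conductor-like model of acetonitrile the shifts in reaction energy are +0.9 kcal/mol for the (trimethylsilyl)methyl member, +1.0 kcal/mol for the isopropyl member; the difference was +2.6 kcal/mol and becomes +2.7 kcal/mol: a change of 0.1 kcal/mol.

Within the class (313 counted pairs from 264 reactions), the median shift of a reaction energy is 0.9 kcal/mol in size, the median change of a difference 0.4 kcal/mol; eight in ten differences change by 0.8 kcal/mol or less; a lower member can be named in the gas phase in 232 pairs: in the conductor-like model of acetonitrile the same member is lower in 218, the other in none, and the call is too close in 14; this pair was itself counted for the class.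

If a pair is a new one of this class, carry the difference in the gas phase over unchanged; eight times out of ten the difference in the conductor-like model of acetonitrile lies within 0.8 kcal/mol of that; the lower member stays the lower in 218 of 232 pairs that can be ranked; for a single reaction energy the median shift is 0.9 kcal/mol: at least twice a difference's 0.4 kcal/mol; the accuracy of the continuum model is not what these counts test.

The rule, applied to this pair, misses by 0.1 kcal/mol, within the 0.8 kcal/mol allowed; and the (trimethylsilyl)methyl member keeps the lower reaction energy from the gas phase to the conductor-like model of acetonitrile.

How often such an estimate holds was counted on some computed cases of the class; for further cases it may hold less often.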